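How high is the barrier when one half of this molecule swings past the other? We start from the drawing.

`c1c[c:6](-[c:9]2oc3ccccc3c(=O)c2)[c:4](-[c:10]2[cH:5]ccc[c:1]2-[c:3]2[cH:7]c(c3ccccc3o2)=O)[cH:8]c1`

The geometries and energies come from the neural network potential OrbMol v2.

We read the skeleton from the middle outward. C4-C10 joins two benzene rings, and that bond is our axis. On the first ring, C6 carries through C6-C9 a six-membered ring holding one oxygen and one ketone, and a further benzene ring is fused onto that ring. On the second ring, C1 carries the same fused unit through C1-C3. C9 and C3 are the ring carbons that each stand beside a ring oxygen.

No bond forms or breaks: this is a turn around the bond that joins two aromatic rings, through the plane. We now sort out who meets whom on the board. Around C4-C10, C8 bears a hydrogen, C6 bears an aryl ring, C5 bears a hydrogen and C1 bears an aryl ring. In the flat form C6 lines up with C5, and C8 with C1.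

The drawing leaves some things open. How far does the angle between the rings travel? Does the axis stretch on the way through? How near do the passing atoms come? Do the fused units stay still or move along? And what does the whole trip cost?

We take the shape first. At the start the twist of one ring against the other is about 65°, at the transition state 0°, at the end about 65°. At the saddle point the dihedral angle C6-C4-C10-C1 comes to 180°. C4-C10 is 1.49 Å at the start, 1.51 Å at the saddle point and 1.49 Å at the end. Where C6 passes C5, the nearest approach is C9···H5 at 2.12 Å. At the saddle point, where C8 meets C1, H8···C3 is down to 2.12 Å. Then we follow the outer units. A turn about C9-C6 comes with the motion. The group joined through C1-C3 turns as well. The potential approximates ωB97M-V in def2-TZVPD.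

We turn now to the energies. Barriers count from the starting form, in gas-phase electronic energy. The passage costs a 16.2 kcal/mol barrier. The path started from one initial conformer. The end minus the start comes to 0.0 kcal/mol, and the two count as level. Only this passage was computed, not the one that brings C6 past C1.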